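Two bonds have to be made in `COC(=O)[N:8]=[N+:1]=[N-:6].C1CC([CH:2]=[CH2:9])C1>>COC(=O)[N:8]1[N:1]=[N:6][CH2:9][C@H:2]1C1CCC1`: N8-C2 and N6-C9. No bond is drawn as broken outright, yet two drawn bonds change: C2-C9 drops to a single bond, and N8-N1 drops to a single bond. On the left, N8 carries a carbonyl group with a methoxy end, N1 bears the formal positive charge and N6 the formal negative charge. In the partner, C2 carries the cyclobutane ring and C9 is the methylene end of the alkene. N8 joins C2 and N6 joins C9, so the cyclobutane ring ends up on the ring carbon bonded to N8. The drawn product holds a five-membered ring of N8, N1, N6, C9 and C2, and C2 is a stereocentre there.

The step drawn here, read from left to right, is a 1,3-dipolar cycloaddition of an azide to an alkene.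

The saddle point of this step was optimised at B3LYP-D3(BJ)/def2-SVP, and there the reacting atoms form a ring of five atoms. The minima on both sides were optimised at that level as well. Every other level named below is a single point on those geometries: the structures stay as they are, and the energy is evaluated anew.

How high is the barrier at the level of the geometry? What number does each of the other levels give for this one saddle point? And what do the same levels give for the whole step, from the separate reactants to the product?

Unless the sentence names something else, read every energy as electronic energy at B3LYP-D3(BJ)/def2-SVP in the gas phase and every barrier as measured from the separated molecules. For the saddle point itself, the calculation finds an 11.6 kcal/mol barrier in electronic energy above the separated molecules at B3LYP-D3(BJ)/def2-SVP in the gas phase. The second level in the series assigns the same structures a 12.0 kcal/mol barrier in electronic energy above the separated molecules at PBE0-D3(BJ)/def2-SVP//B3LYP-D3(BJ)/def2-SVP in the gas phase. A third name on the same basis set brings a 16.4 kcal/mol barrier in electronic energy above the separated molecules at ωB97X-D/def2-SVP//B3LYP-D3(BJ)/def2-SVP in the gas phase. That name stays for the fourth level, where the basis set changes, and the result is a 20.6 kcal/mol barrier in electronic energy above the separated molecules at ωB97X-D/def2-TZVP//B3LYP-D3(BJ)/def2-SVP in the gas phase.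

Now the product side, with the levels in the same sequence. The optimised minima give a reaction energy of -31.2 kcal/mol in electronic energy between the separate, relaxed molecules of the two sides at B3LYP-D3(BJ)/def2-SVP in the gas phase. The second level assigns them a reaction energy of -38.7 kcal/mol in electronic energy between the separate, relaxed molecules of the two sides at PBE0-D3(BJ)/def2-SVP//B3LYP-D3(BJ)/def2-SVP in the gas phase. The third brings a reaction energy of -37.8 kcal/mol in electronic energy between the separate, relaxed molecules of the two sides at ωB97X-D/def2-SVP//B3LYP-D3(BJ)/def2-SVP in the gas phase. The fourth closes the series with a reaction energy of -30.7 kcal/mol in electronic energy between the separate, relaxed molecules of the two sides at ωB97X-D/def2-TZVP//B3LYP-D3(BJ)/def2-SVP in the gas phase.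

How far, then, does each barrier lie from the one at the level of the geometry? For the second level in the series, set against B3LYP-D3(BJ)/def2-SVP, PBE0-D3(BJ)/def2-SVP//B3LYP-D3(BJ)/def2-SVP moves the barrier, counted from the separated molecules, by 0.4 kcal/mol: the two values count as about the same; both barriers are in electronic energy in the gas phase. Turning to the third, set against B3LYP-D3(BJ)/def2-SVP, ωB97X-D/def2-SVP//B3LYP-D3(BJ)/def2-SVP raises the barrier, counted from the separated molecules, by 4.8 kcal/mol; both barriers are in electronic energy in the gas phase. For the fourth, on its own basis set, set against B3LYP-D3(BJ)/def2-SVP, ωB97X-D/def2-TZVP//B3LYP-D3(BJ)/def2-SVP raises the barrier, counted from the separated molecules, by 9.0 kcal/mol; both barriers are in electronic energy in the gas phase.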